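In the ketene `O=[C:5]=[CH2:9]`, C5 bears the doubly bonded oxygen and C9 bears two hydrogens. In the alkyne `FC(F)[C:2]#[CH:6]`, C6 bears a hydrogen and C2 bears a difluoromethyl group, whose two fluorines stand one carbon away from C2, on a carbon that takes part in neither new bond. The product side is the single molecule `O=[C:5]1[CH2:9][C:2](C(F)F)=[CH:6]1`. The step drawn here, read from left to right, is a [2+2] cycloaddition of a ketene with an alkyne to a cyclobutenone. Two bonds form between the molecules, C9-C2 and C5-C6: the methylene end of the ketene bonds to the substituted alkyne carbon, and its carbonyl carbon bonds to the terminal alkyne carbon. No bond is lost outright. C9-C5, a double bond in the ketene, drops to a single bond, and C6-C2, a triple bond in the alkyne, becomes a double bond. Each reactant supplies two carbon atoms to the product's four-membered ring, which contains a ketone carbon and a carbon-carbon double bond. The class is one in which two molecules become one; both reaction energies are differences between the separate, relaxed molecules of the two sides, product side less reactant side; geometries, harmonic frequencies and energies are all computed at B3LYP-D3(BJ)/def2-SVP in the gas phase. A correction of +5.2 kcal/mol leads from this step's reaction energy of -44.4 kcal/mol in electronic energy to -39.2 kcal/mol with zero-point energy. Every vibration keeps some energy even at absolute zero, its zero-point energy; two molecules end as one, so free motion has turned into further vibrations, and the product side holds more zero-point energy. Leaving the class aside and counting all 22,029 computed steps in which two molecules become one, none larger than 28 non-hydrogen atoms, the median correction is +4.5 kcal/mol, four in five from +3.4 kcal/mol to +5.6 kcal/mol; where no class is known, add 4.5 kcal/mol to the electronic reaction energy and keep a margin of 1.1 kcal/mol. That margin comes from the classes counted, most of them cycloadditions, and holds less often outside them. The 76 steps counted for this class have their median correction at +4.0 kcal/mol, and four in five of the corrections lie between +3.5 kcal/mol and +5.2 kcal/mol; the step told here stands at the upper end of that range. The class's rule gives a further step's reaction energy with zero-point energy as its electronic reaction energy plus 4.0 kcal/mol, give or take 1.2 kcal/mol, as far as that range reaches from the median; such a margin covers the correction alone and says nothing of how accurate either reaction energy is. For this step the count of molecules alone leads to -39.9 kcal/mol, the calculation to -39.2 kcal/mol: a gap of 0.7 kcal/mol, inside the count's margin of 1.1 kcal/mol. The class's rule, worked likewise: -44.4 kcal/mol plus 4.0 kcal/mol gives -40.4 kcal/mol, 1.2 kcal/mol from the computed -39.2 kcal/mol, inside the class's margin of 1.2 kcal/mol; of the two the rule by the count of molecules lands nearer.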